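`CC(C)[C:10](=[O:8])[CH:2]=[C:9]=[O:7].[CH:1]#[CH:5]`

Two bonds have to be made, O8-C1 and C9-C5, and none has to be broken in `CC(C)[C:10](=[O:8])[CH:2]=[C:9]=[O:7].[CH:1]#[CH:5]>>CC(C)[c:10]1[o:8][cH:1][cH:5][c:9](=[O:7])[cH:2]1`. As drawn, from left to right, this step is a [4+2] cycloaddition of an alpha-oxoketene with an alkyne to a 4H-pyran-4-one. In the first reactant, `CC(C)[C:10](=[O:8])[CH:2]=[C:9]=[O:7]`, C9 is the central ketene carbon, double-bonded to both O7 and C2. C2 carries one hydrogen and is singly bonded to C10, the carbon of the ketone group, which is double-bonded to O8 and carries the isopropyl group. The partner, `[CH:1]#[CH:5]`, is acetylene, in which C1 and C5 are triply bonded and each bears one hydrogen. In the product, `CC(C)[c:10]1[cH:2][c:9](=[O:7])[cH:5][cH:1][o:8]1`, the two new bonds close a six-membered ring of O8, C1, C5, C9, C2 and C10. O8-C10 drops to a single bond, C2-C9 drops to a single bond, and C10-C2 rises to a double bond, while C1-C5 is a double bond in the product. C1, C5 and C2 each carry one hydrogen in this ring, so C9 and C10 are the two ring carbons with a substituent. The structures are the gas-phase ones throughout, and a solvent model is laid on them in single-point calculations; barriers are heights above the separated molecules; all barriers rest on electronic energies from B3LYP-D3(BJ)/def2-SVP. In the gas phase this step's barrier is 15.2 kcal/mol; in a conductor-like polarizable continuum model of acetonitrile it is 18.4 kcal/mol; the shift with the change of medium is +3.2 kcal/mol. Among the steps counted for the class, 277 in all, eight of ten shifts lie from +1.4 kcal/mol to +3.3 kcal/mol, around a median of +2.6 kcal/mol; this step, itself counted, lies within that span. Should a further step of the class come up, add 2.6 kcal/mol to its barrier in the gas phase to estimate the one in the conductor-like model of acetonitrile; that estimate has a margin of 1.2 kcal/mol, the farthest that the span runs from its median; such a margin leaves the continuum model's own error aside. On the present step 15.2 kcal/mol plus 2.6 kcal/mol comes out at 17.8 kcal/mol, while the conductor-like model of acetonitrile gives 18.4 kcal/mol, so that 0.6 kcal/mol lies between the two, inside the margin; with nothing added the gap would be 3.2 kcal/mol. This step's gas-phase barrier is better taken from ωB97M-V/def2-TZVP, which on the same geometries gives 22.8 kcal/mol.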